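The ethyl group of `CC[CH:9]=[C:1]=O` stands on C9, which also bears one hydrogen and is double-bonded to C1; C1 is the central carbon of the cumulated unit and carries a terminal oxygen. In `FC=[C:8]=[O:5]` the fluorine stands one atom away from the labelled centre: it is attached to the unlabelled carbon next to C8, and that carbon also bears one hydrogen. C8 is double-bonded to this carbon on one side and to O5 on the other. Both partners are thus ketenes, each with one substituent and one hydrogen on its outer carbon.

The product as drawn is `CC[C@@H:9]1[C:1](=O)[O:5]/[C:8]1=C/F`. Its ring runs from C9 to C1, on to O5, on to C8 and back to C9: a four-membered ring with one oxygen in it. C1 retains its outer oxygen as a carbonyl group, so the ring is a lactone. C8 retains its double bond to the fluorine-bearing carbon, and this double bond now stands outside the ring. C9 retains the ethyl group and its hydrogen and has become a stereocentre. Neither partner loses an atom: the product holds every atom of both.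

Two bonds form. C9-C8 joins the ethyl-bearing carbon of one molecule to the central carbon of the other, and C1-O5 joins the central carbon of the ethyl-bearing molecule to the oxygen of the fluorine-bearing one. Each molecule thereby supplies two ring atoms: C9 and C1 from one, C8 and O5 from the other. How high is the barrier to this ring closure?

No structure was relaxed in a solvent: each number there rests on single points at the gas-phase geometries and is set against the gas phase; energies are electronic, at B3LYP-D3(BJ)/def2-SVP, the barrier counted from the complex of the two partners; 0.5 kcal/mol or less counts as about the same. The calculation finds a barrier of 11.8 kcal/mol in the gas phase. In acetonitrile the conductor-like model lowers the barrier by 6.7 kcal/mol and SMD lowers it by 6.6 kcal/mol. In toluene the conductor-like model lowers the barrier by 3.6 kcal/mol and SMD lowers it by 3.0 kcal/mol. Of the two solvents in the conductor-like model, acetonitrile gives the lower barrier, by 3.1 kcal/mol. The charges are IAO charges. The labelled atoms are C9, the ethyl-bearing carbon, and C1, its central neighbour, in one molecule, and C8, the central carbon, and O5, its oxygen, in the other; C9-C8 and C1-O5 form, C9-C1 drops to a single bond, and C8-O5 drops to a single bond. At the transition state the labelled atoms bear about as much charge, signs aside, as at the reactant end of the path. In every 100 steps computed alike whose labelled atoms bear about as much charge, signs aside, at the transition state, acetonitrile in the conductor-like model lowers the barrier in 51, raises it in 16 and leaves it about the same in 33: this step belongs to the 51 with the lower barrier; in SMD acetonitrile lowers this step's barrier.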